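What happens to the barrier of `c1cncc([CH2:4][C:5][Cl:9])c1>>c1cncc(/[CH:4]=[CH:5]\[Cl:9])c1` between two kinds of calculation, and what do I allow for on a next step like it?

H4-C5 has to be made and H4-C4 has to be broken. As drawn, from left to right, this step is a 1,2-shift of hydrogen in a singlet carbene. Let us take the reactant atom by atom. It is a neutral molecule with a ring of six atoms, five carbons and one nitrogen. One ring carbon carries the side chain, and one further ring carbon stands between that carbon and the nitrogen. The side chain has two carbons. C4 is the one joined to the ring, and it bears two hydrogens, H4 and a second one that carries no label. C5 is the end of the chain. It has two neighbours only, C4 and Cl9, and it carries no hydrogen: this is the carbene centre. The atom that travels is H4, and its path runs from C4 to C5, the two atoms joined by the C4-C5 bond. The second hydrogen on C4 stays where it is, and so does the ring, whose bonds stand in neither list of change. Cl9 stays on C5, with a single bond drawn in both structures. Reactant and product hold the same atoms, so the two are isomers. In the product, C4-C5 rises to a double bond. C4 now bears the ring and one hydrogen, C5 bears Cl9 and the former H4, and as drawn the chlorine and the ring stand on the same side of the new double bond.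

On geometries from B3LYP-D3(BJ)/def2-SVP throughout: electronic energies in the gas phase, with barriers from the reactant at its lowest located minimum. At B3LYP-D3(BJ)/def2-SVP this step's barrier is 10.5 kcal/mol, at B3LYP-D3(BJ)/def2-TZVP 11.4 kcal/mol: a move by +0.9 kcal/mol. Among the 117 steps of its class computed alike the median move is +1.0 kcal/mol; between +0.3 kcal/mol and +1.8 kcal/mol lie eight of ten: this step lies inside that span. For a next step of this class computed alike: add the class's median to the barrier at B3LYP-D3(BJ)/def2-SVP and allow for 0.8 kcal/mol: in eight of ten or more of these steps the sum lay that near the barrier at B3LYP-D3(BJ)/def2-TZVP. For this step too the sum came within the allowance: 11.5 kcal/mol, 0.1 kcal/mol from its barrier at B3LYP-D3(BJ)/def2-TZVP; taken as it is, the barrier at B3LYP-D3(BJ)/def2-SVP misses that at B3LYP-D3(BJ)/def2-TZVP by 0.9 kcal/mol; this step is one of the 117 steps counted.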